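Standing at the board, we take the forecaster's first look at the drawing: `C1CCC([SiH2:8][CH2:9][C:1]#[N:3])C1>>C1CCC([SiH2:8][N:3]=[C:1]=[CH2:9])C1`. The step drawn here, read from left to right, is a 1,3 shift of silicon from carbon to nitrogen in alpha-silyl nitriles. The first thing the forecaster pictured was a silicon bound to the departing carbon and the incoming nitrogen at once, in a cyclic arrangement of Si8, C9, C1 and N3.

Let us read the drawing slowly. On the left, Si8 carries a cyclopentyl ring and two hydrogens, and it is bonded to C9, the methylene carbon next to the cyano group. On the right, Si8 is bonded to N3, and C9 is a terminal methylene carbon. Si8-C9 breaks and Si8-N3 forms in the same step, C9-C1 rises to a double bond, and C1-N3 goes from triple to double as drawn.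

The forecaster reasoned that silicon tolerates expanded coordination, so that the transition state would look like a pentacoordinate silicon bridging the two ends. The forecaster argued that a small ring with a stretched silicon-carbon bond and a rehybridising nitrile would make the step costly. It expected the product to lie close in energy to the reactant or a little above it, and the transition state should then sit roughly midway. It expected the silicon-carbon bond to be lengthened beyond a normal single bond and yet unsevered. The forecaster reasoned that the silicon-nitrogen bond would already be fairly short, because of the affinity of silicon for nitrogen and the constraint of the small ring. The forecaster concluded that the transition state would be central, with silicon roughly midway between its old and new partners.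

Now we take the calculation one question at a time. Here the level is ωB97M-V/def2-TZVP//B3LYP-D3(BJ)/def2-SVP in the gas phase, energies are told in electronic energy and a barrier is measured from the minimum at the reactant end of the path, save where something else is named. The path has a single stage. The overall step comes with a reaction energy of 8.9 kcal/mol at ωB97M-V/def2-TZVP//B3LYP-D3(BJ)/def2-SVP in the gas phase, in electronic energy, between the minima at the two ends of the path. At this level the product lies further above the reactant than the forecaster expected. For the climb itself the calculation finds a 51.2 kcal/mol barrier at ωB97M-V/def2-TZVP//B3LYP-D3(BJ)/def2-SVP in the gas phase, in electronic energy, above the minimum at the reactant end of the path. The blind forecast of 35.0 kcal/mol for the barrier in electronic energy above the minimum at the reactant end of the path at ωB97M-V/def2-TZVP//B3LYP-D3(BJ)/def2-SVP in the gas phase turned out 16.2 kcal/mol too low.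

Next we go to the geometry, beginning with the bond that breaks. The computed path has Si8-C9 measuring 1.92 Å at the reactant end of the path, and then Si8-C9 measuring 2.39 Å at the transition state. The forecast of 2.30 Å for Si8-C9 turned out 0.09 Å too short, which counts as a hit.

On the nitrogen side, the optimised structures give Si8-N3 measuring 1.76 Å at the product end of the path, set against Si8-N3 measuring 2.26 Å at the transition state. The forecast of 2.05 Å for Si8-N3 turned out 0.21 Å too short.

What about the electrons? By bond order is meant the Wiberg bond order in the IAO basis, by charge the IAO charge, at B3LYP-D3(BJ)/def2-SVP. Silicon carries a charge of 0.80 e on Si8 at the reactant end of the path, and then a charge of 0.97 e on Si8 at the transition state. For N3 we read a charge of -0.25 e on N3 at the reactant end of the path, and then a charge of -0.35 e on N3 at the transition state. For C9 the pair is a charge of -0.55 e on C9 at the reactant end of the path and a charge of -0.55 e on C9 at the transition state.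

Let us look at the bonds at silicon, where we find a bond order of 0.25 for Si8-C9 and a bond order of 0.23 for Si8-N3. Around C1 we have a bond order of 1.30 for C9-C1 and a bond order of 2.35 for C1-N3.

How far has each bond come? Si8-C9 has made 73% of its change in bond order, while Si8-N3 has made 25% of its change in bond order. At the transition state, Si8-N3 is less advanced than Si8-C9. The two forming and breaking bonds have made 49% of their change in bond order on average at the transition state. As for the look of the saddle point, the blind forecast that the transition state would be central holds: the saddle point is central.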